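The question is how the barrier of the cycloaddition `[CH:9]#[N+:7][CH2-:1].COC(=O)O[C:8]1=[CH:3]CCCC1>>COC(=O)O[C@@:8]12CCCC[C@@H:3]1[CH2:1][N:7]=[CH:9]2` responds when the methoxycarbonyloxy group on C8 is replaced by a trifluoromethyl group, as in `[CH:9]#[N+:7][CH2-:1].FC(F)(F)[C:8]1=[CH:3]CCCC1>>FC(F)(F)[C@:8]12CCCC[C@H:3]1[CH2:1][N:7]=[CH:9]2`.

C8 and C3 are the two ring carbons of the double bond. The varied group stands directly on C8, an atom that gains a bond, while C3 carries a hydrogen. In the methoxycarbonyloxy member C8 is bonded to an oxygen that leads on to a carbonyl carbon and a methoxy group. In the trifluoromethyl member C8 is bonded to the carbon that bears the three fluorines. The other partner, `[CH:9]#[N+:7][CH2-:1]`, is the same in both: C9 is its terminal carbon with one hydrogen, triply bonded to N7, and C1 is its methylene end. As drawn, C9-C8 forms, C1-C3 forms, C9-N7 drops to a double bond, and C8-C3 drops to a single bond.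

From these structures the forecaster reasoned that the ylide would act as a strongly nucleophilic dipole. It expected the oxygen lone pair of the methoxycarbonyloxy group to feed electron density into the double bond. The trifluoromethyl group should pull electron density out of it. The forecaster argued that negative charge would build up on C8. That charge should be stabilised by the trifluoromethyl group and destabilised by the neighbouring oxygen. The forecaster concluded that the trifluoromethyl member would have the lower barrier, and it judged how wide the gap would be.

Unless the sentence names something else, read every energy as electronic energy at ωB97M-V/def2-TZVP on geometries from B3LYP-D3(BJ)/def2-SVP in the gas phase and every barrier as measured from the separated molecules. The blind forecast that the trifluoromethyl member would have the lower barrier holds: the barrier in electronic energy above the separated molecules at ωB97M-V/def2-TZVP//B3LYP-D3(BJ)/def2-SVP in the gas phase for the trifluoromethyl member, 8.6 kcal/mol, is lower than that for the methoxycarbonyloxy member, 10.7 kcal/mol. As to the size of the difference, the blind forecast of 5.0 kcal/mol for the gap by which the trifluoromethyl member would lie below the other, both barriers taken in electronic energy above the separated molecules at ωB97M-V/def2-TZVP//B3LYP-D3(BJ)/def2-SVP in the gas phase, came out 2.9 kcal/mol too large. Set side by side, the barrier in electronic energy above the separated molecules at ωB97M-V/def2-TZVP//B3LYP-D3(BJ)/def2-SVP in the gas phase of the methoxycarbonyloxy member lies 2.1 kcal/mol above that of the trifluoromethyl member.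

The varied group stands on C8. The bond to look at next is C9-C8, and with it C1-C3. For these two forming bonds, C9-C8 at the transition state of the methoxycarbonyloxy member, 2.37 Å, is shorter than C1-C3, 2.47 Å, while C1-C3 at the transition state of the trifluoromethyl member, 2.45 Å, is longer than C9-C8, 2.36 Å. By bond order is meant the Wiberg bond order in the IAO basis, at B3LYP-D3(BJ)/def2-SVP. As for the progress of each bond, C1-C3 and C9-C8 are about equally far along at the transition state of the methoxycarbonyloxy member, and C1-C3 and C9-C8 are about equally far along at the transition state of the trifluoromethyl member. Across the pair, the two members are about the same in the C9-C8 distance, the C1-C3 distance, the mean share of their change in bond order that the two forming bonds have made and the synchronicity, all at the transition state. On the position along the path, the transition state is early in both members.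

At the product end, the reaction energy in electronic energy between the separate, relaxed molecules of the two sides at ωB97M-V/def2-TZVP//B3LYP-D3(BJ)/def2-SVP in the gas phase for the trifluoromethyl member, -73.8 kcal/mol, is higher than that for the methoxycarbonyloxy member, -75.4 kcal/mol. Finally, the barrier in electronic energy above the separated molecules at B3LYP-D3(BJ)/def2-SVP in the gas phase for the methoxycarbonyloxy member, 7.3 kcal/mol, is higher than that for the trifluoromethyl member, 5.6 kcal/mol.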